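`CO[C:2]1=[C:8](Br)[C@@H:9]2CC[C@H:5]1[C:4]2=[O:3]>>CO[C:2]1=[CH:5]CC[CH:9]=[C:8]1Br.[C-:4]#[O+:3]`

`CO[C:2]1=[C:8](C=O)[C@H:9]2CC[C@@H:5]1[C:4]2=[O:3]>>CO[C:2]1=[CH:5]CC[CH:9]=[C:8]1C=O.[C-:4]#[O+:3]`

Read from left to right, both reactions drawn here are of one class: each is a cheletropic loss of carbon monoxide from a cyclic ketone to a diene.

What stays the same in both reactions is the carbon skeleton and the set of bonds that change. In the bromo member and in the formyl member alike, the reactant is a bicyclic ketone: a six-membered carbon ring spanned by a one-carbon carbonyl bridge. The ring holds one carbon-carbon double bond and two methylene groups. The bridge carbon C4 carries O3 and is bonded to the ring carbons C5 and C9. The ring double bond is C8-C2; C2 bears a methoxy group and is bonded to C5, and C8 is bonded to C9. Two bonds break, C9-C4 and C5-C4, and no bond forms between atoms that were apart. In the ring, C8-C2 drops to a single bond, and C9-C8 and C2-C5 each rise to a double bond; in the departing bridge, C4-O3 rises to a triple bond. Each reaction has two products: carbon monoxide, made of C4 and O3, and a six-membered ring diene that retains the methoxy group on C2. The one group that is changed stands on C8: a bromine atom in the bromo member, a formyl group in the formyl member. C8 lies next to C9, an atom that loses its bond to C4.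

Two barriers that lie 1.0 kcal/mol or less apart count as too close to call; every barrier below is an electronic energy in the gas phase; the zero of both barriers is the reactant at its lowest located minimum; both levels are asked on one set of geometries, optimised at B3LYP-D3(BJ)/def2-SVP. At M06-2X/def2-TZVP one finds a barrier of 35.3 kcal/mol for the bromo member and of 33.8 kcal/mol for the formyl member; the gap is 1.5 kcal/mol, and the lower barrier is the formyl member's. The bromo member's barrier stands at 37.7 kcal/mol and the formyl member's at 36.8 kcal/mol at ωB97M-V/def2-TZVP, a gap of 0.9 kcal/mol: too close to call. From M06-2X/def2-TZVP to ωB97M-V/def2-TZVP the bromo member's barrier moves by +2.4 kcal/mol and the formyl member's by +3.0 kcal/mol; the formyl member's barrier less the bromo member's makes a gap of -1.5 kcal/mol before the change and of -0.9 kcal/mol after, a move of 0.6 kcal/mol. Over 320 counted pairs, made of 264 reactions of this class, the median size of a barrier's move is 2.4 kcal/mol, that of a gap's move 0.2 kcal/mol; 0.4 kcal/mol or less holds for eight of ten gaps; of the 144 pairs whose gap is called at M06-2X/def2-TZVP, the order is kept at ωB97M-V/def2-TZVP by 123, turned round by none and too close to call for 21; this pair is one of those counted. When a further pair of the class is taken up, the estimate of the gap at ωB97M-V/def2-TZVP is the gap at M06-2X/def2-TZVP, to within 0.4 kcal/mol in eight cases of ten; a single barrier is another matter: its median move, 2.4 kcal/mol, is at least twice the gap's, 0.2 kcal/mol; these numbers are on the change of level alone, not on how true either level is. For this pair the gap's move is 0.6 kcal/mol: beyond the 0.4 kcal/mol of eight in ten; the formyl member has the lower barrier at M06-2X/def2-TZVP; at ωB97M-V/def2-TZVP the two are too close to call.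

How often such an estimate holds was counted on some computed cases of the class; for further cases it may hold less often.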